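Take two molecules, the ring compound `Br[c:7]1[cH:1][cH:5]o[cH:4]1` and the aldehyde `[O:2]=[CH:3]c1cccs1`: you start from this same pair on all four paths, and what differs is how they meet. Look at the ring. C7 carries the bromine, and the ring oxygen is flanked by C4, which is bonded to C7, and by C5, which is bonded to C1. The aldehyde brings C3, which carries the thienyl group, and O2. What can happen? C3 bonds to one of the two carbons beside the ring oxygen, and O2 bonds to the other. On the meta paths, C4-C3 forms and C5-O2 closes, as in `Br[c:7]1[cH:1][cH:5]o[cH:4]1.c1csc([CH:3]=[O:2])c1>>Br[C:7]1=[CH:1][C@@H:5]2O[C@H:4]1[C@H:3](c1cccs1)[O:2]2`. On the para paths, C5-C3 forms and C4-O2 closes, as in `Br[c:7]1[cH:1][cH:5]o[cH:4]1.c1csc([CH:3]=[O:2])c1>>Br[C:7]1=[CH:1][C@H:5]2O[C@@H:4]1[O:2][C@H:3]2c1cccs1`. Each orientation comes in two shapes, endo and exo, with the same bonds changing: the endo meta product is `Br[C:7]1=[CH:1][C@@H:5]2O[C@H:4]1[C@H:3](c1cccs1)[O:2]2`, the endo para product `Br[C:7]1=[CH:1][C@H:5]2O[C@@H:4]1[O:2][C@H:3]2c1cccs1`, the exo meta product `Br[C:7]1=[CH:1][C@@H:5]2O[C@H:4]1[C@@H:3](c1cccs1)[O:2]2` and the exo para product `Br[C:7]1=[CH:1][C@H:5]2O[C@@H:4]1[O:2][C@@H:3]2c1cccs1`. On every path, C3-O2 drops to a single bond, C4-C7 drops to a single bond, C1-C5 drops to a single bond, and C7-C1 rises to a double bond. At the transition state, the reacting atoms form a ring of six atoms.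

So what is open? Which orientation has the smaller barrier, and which shape? How far have the new bonds come at each transition state?

Let us walk to each transition state in turn, and you need one convention for that: the charges are IAO charges and the bond orders are of Wiberg's kind, in the IAO basis, at B3LYP-D3(BJ)/def2-SVP. Start with the endo meta path. The two forming bonds have made 53% of their change in bond order on average at the transition state of the endo meta path, and you find a synchronicity of 0.87 at the transition state of the endo meta path. What do the atoms of the new carbon-oxygen bond carry? The optimised structure has a charge of 0.20 e on C5 at the transition state of the endo meta path and a charge of -0.47 e on O2.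

Now the endo para path, where O2 meets C4. The two forming bonds have made 53% of their change in bond order on average at the transition state of the endo para path, and you find a synchronicity of 0.91 at the transition state of the endo para path. The same two atoms show a charge of 0.19 e on C4 at the transition state of the endo para path and a charge of -0.45 e on O2.

Turn to the exo meta path. The two forming bonds have made 54% of their change in bond order on average at the transition state of the exo meta path, and you find a synchronicity of 0.84 at the transition state of the exo meta path. Its carbon-oxygen pair has a charge of 0.19 e on C5 at the transition state of the exo meta path and a charge of -0.48 e on O2.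

Then the exo para path. The two forming bonds have made 54% of their change in bond order on average at the transition state of the exo para path, and you find a synchronicity of 0.89 at the transition state of the exo para path. Here the pair has a charge of 0.19 e on C4 at the transition state of the exo para path and a charge of -0.46 e on O2.

How high is each path? The level is ωB97M-V/def2-TZVP//B3LYP-D3(BJ)/def2-SVP in the gas phase and the energies are given in electronic energy, unless something else is named; a barrier is counted from the separated molecules. The paths line up in rising order of the barrier in electronic energy above the separated molecules at ωB97M-V/def2-TZVP//B3LYP-D3(BJ)/def2-SVP in the gas phase: the endo meta path, 25.1 kcal/mol; the exo meta path, 26.3 kcal/mol, and the endo para path, 26.5 kcal/mol, about the same; the exo para path, 27.8 kcal/mol.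

What about endo against exo? In the calculation, the endo meta path is favoured over the exo meta path, of the paths computed. For that pair, the barrier in electronic energy above the separated molecules at ωB97M-V/def2-TZVP//B3LYP-D3(BJ)/def2-SVP in the gas phase of the endo meta path lies 1.2 kcal/mol below that of the exo meta path.

And the two orientations? The barrier in electronic energy above the separated molecules at ωB97M-V/def2-TZVP//B3LYP-D3(BJ)/def2-SVP in the gas phase of the endo para path lies 1.4 kcal/mol above that of the endo meta path. Between the two paths that differ in both name and orientation, the barrier in electronic energy above the separated molecules at ωB97M-V/def2-TZVP//B3LYP-D3(BJ)/def2-SVP in the gas phase of the endo meta path lies 2.7 kcal/mol below that of the exo para path. Across the four, you have a range of 2.7 kcal/mol between the lowest and the highest value of the barrier in electronic energy above the separated molecules at ωB97M-V/def2-TZVP//B3LYP-D3(BJ)/def2-SVP in the gas phase in the series.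

Where does each transition state sit along its path? The transition state is central in all four paths.

And how do the products stand against the starting pair? In rising order of the reaction energy in electronic energy between the separate, relaxed molecules of the two sides at ωB97M-V/def2-TZVP//B3LYP-D3(BJ)/def2-SVP in the gas phase: the endo meta path, 2.8 kcal/mol, and the endo para path, 3.1 kcal/mol, and the exo meta path, 3.1 kcal/mol, and the exo para path, 3.3 kcal/mol, about the same.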